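How far can the median of a class stand in for one of its members? I take one case and walk through it.

I begin with the drawing. The reactant is `O=[CH:3][NH:7]N[C:4](=O)[OH:5]`. The formyl carbon C3 is bonded to N7. N7 is bonded to a second nitrogen, and that nitrogen carries C4. C4 bears the hydroxyl oxygen O5. The products are `O=[CH:3][OH:5]` and `O=[C:4]1N[NH:7]1`. I read the changes off the labels. N7-C3 breaks, so the formyl group leaves its nitrogen. C4-O5 breaks, so the hydroxyl group leaves its carbon. C3-O5 forms, and that gives formic acid. N7-C4 forms, and that closes a ring of three atoms in the second product. Two bonds form and two break. The reacting atoms N7, C4, O5 and C3 make a ring of four atoms at the transition state.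

Now I look for relatives of this step. What makes a set of reactions one class with it?

What makes these reactions one class: N7-C4 and C3-O5 form, and C4-O5 and N7-C3 break; one reactant molecule; the RGD1 data set, computed anew at B3LYP-D3(BJ)/def2-SVP. Nothing else is shared by rule. The numbers of the class are counted over the 52 reactions of this class from the RGD1 data set that we have computed anew, each with a path of our own that joins its two ends.

I take the lengths next. How far apart do carbon and oxygen sit at the saddle points of the class? For the forming bond I find a median C3-O5 length of 2.27 Å at the transition states of the class and a 10th-percentile C3-O5 length of 1.78 Å. For the breaking bond I find a median C4-O5 length of 2.32 Å and a 10th-percentile C4-O5 length of 1.88 Å.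

What does the card say for my case, bond by bond? For the ring closure, the class card's estimate of 1.69 Å for N7-C4 at the transition state, made without this reaction, came out 0.13 Å too long. For the new bond to oxygen, the class card's estimate of 2.27 Å for C3-O5 at the transition state, made without this reaction, came out 0.62 Å too long. For the bond that lets the hydroxyl group go, the class card's estimate of 2.32 Å for C4-O5 at the transition state, made without this reaction, came out 0.44 Å too long. For the bond to the formyl carbon, the class card's estimate of 1.68 Å for N7-C3 at the transition state, made without this reaction, came out 0.06 Å too long.

I set the optimised saddle point beside these. Its four distances are 1.56 Å for N7-C4 and 1.65 Å for C3-O5 and 1.88 Å for C4-O5 and 1.62 Å for N7-C3 at the transition state. Which of the two contacts to O5 is the wider one? Here C4-O5 at the transition state, 1.88 Å, is longer than C3-O5, 1.65 Å.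

Where on the path does this saddle point lie? One convention comes in here: bond orders are Wiberg bond orders in the IAO basis, at B3LYP-D3(BJ)/def2-SVP. By that measure, this is a central transition state. For the two bonds at C4, at the transition state, C4-O5 and N7-C4 are about equally far along.

Only now the energies. I fix the convention once: what follows is electronic energy at ωB97M-V/def2-TZVP on geometries from B3LYP-D3(BJ)/def2-SVP in the gas phase wherever nothing else is named, with each barrier counted from the minimum at the reactant end of the path.

My anchor is a median barrier of the class of 80.5 kcal/mol in electronic energy above the minimum at the reactant end of the path. Near the top of the spread stands a 90th-percentile barrier of the class of 88.6 kcal/mol.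

How does the card do for this molecule? In the calculation, the class card's estimate of 80.3 kcal/mol for the barrier in electronic energy above the minimum at the reactant end of the path at ωB97M-V/def2-TZVP//B3LYP-D3(BJ)/def2-SVP in the gas phase, made without this reaction, came out 11.3 kcal/mol too low. How good is such a card over its own set? The count gives a mean absolute error of 4.8 kcal/mol for the card's own estimate of the barrier in electronic energy (the median of the other members), each member left out in turn.

Last, the case itself. The saddle point of this reaction gives a barrier of 91.6 kcal/mol in electronic energy above the minimum at the reactant end of the path at ωB97M-V/def2-TZVP//B3LYP-D3(BJ)/def2-SVP in the gas phase. From end to end, the path comes out with a reaction energy of 48.6 kcal/mol in electronic energy between the minima at the two ends of the path at ωB97M-V/def2-TZVP//B3LYP-D3(BJ)/def2-SVP in the gas phase.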